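`[N-:2]=[N+:1]=[O:5].CC(=O)O[C:7]1=[CH:3]CCCC1>>CC(=O)O[C@:7]12CCCC[C@H:3]1[N:2]=[N:1][O:5]2`

`[N-:2]=[N+:1]=[O:5].CO[C:7]1=[CH:3]CCCC1>>CO[C@:7]12CCCC[C@H:3]1[N:2]=[N:1][O:5]2`

Taken from left to right as drawn, the one reaction is a 1,3-dipolar cycloaddition of nitrous oxide to an alkene and so is the other.

Both the acetoxy member and the methoxy member start from one molecule of nitrous oxide, the chain N2, N1, O5 with a formal negative charge on N2 and a formal positive charge on N1, and a six-membered carbon ring holding one double bond, between C7 and C3. On the right-hand side of each stands one product with two fused rings: the six-membered carbon ring and a new five-membered ring made of C7, C3, N2, N1 and O5. In both reactions O5-C7 forms and N2-C3 forms. O5-N1 drops to a single bond, and C7-C3 drops to a single bond. No bond is lost outright, and the formal charges are gone from the right-hand side. The one group that changes is the substituent on C7: an acetoxy group in the acetoxy member, a methoxy group in the methoxy member. On the left-hand side it is bonded through its own oxygen directly to C7, a carbon of the double bond. On the right-hand side it stands on that same atom, which now also carries O5.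

Two reaction energies within 1.0 kcal/mol of each other are too close to call; otherwise the more negative one is named as the lower; the structures of reactants and products were optimised once, in the gas phase, and both media use them; what is compared throughout is the electronic reaction energy at B3LYP-D3(BJ)/def2-SVP; right-hand side less left-hand side, taken between the separate, relaxed molecules of the two sides: that is either member's reaction energy. For the reaction energy in the gas phase the calculation returns -11.7 kcal/mol for the acetoxy member and -9.1 kcal/mol for the methoxy member; the difference comes to 2.6 kcal/mol, and the lower value belongs to the acetoxy member. In a conductor-like polarizable continuum model of toluene the acetoxy member shows a reaction energy of -12.2 kcal/mol, the methoxy member one of -10.1 kcal/mol; the two differ by 2.1 kcal/mol, with the acetoxy member the lower. Run the methoxy member's reaction forwards and the acetoxy member's backwards, on paper: the energy of that exchange is the methoxy member's reaction energy less the acetoxy member's. From the gas phase to the conductor-like model of toluene, -0.5 kcal/mol is the shift of the acetoxy member's reaction energy and -1.0 kcal/mol that of the methoxy member's; the difference was +2.6 kcal/mol and becomes +2.1 kcal/mol: a change of 0.5 kcal/mol. For this class the count runs over 104 pairs, which draw on 119 reactions: a pair's difference changes by a median of 0.3 kcal/mol, against 0.9 kcal/mol for a reaction energy alone, both as sizes; in eight pairs out of ten the change is 0.6 kcal/mol or less; a lower member can be named in the gas phase in 76 pairs: in the conductor-like model of toluene the same member is lower in 68, the other in none, and the call is too close in 8; this pair was itself counted. For one more pair from the class, carry the difference in the gas phase over unchanged; eight times out of ten the difference in the conductor-like model of toluene lies within 0.6 kcal/mol of that; the ranking is kept in 68 of 76 ranked pairs; single reaction energies are shifted at least twice as much, 0.9 kcal/mol against 0.3 kcal/mol in the median; the counts compare one setting with the other and give no verdict on the continuum model. Carried over unchanged, this pair's difference would be off by 0.5 kcal/mol, within the 0.6 kcal/mol allowed; in the gas phase as in the conductor-like model of toluene, the lower reaction energy belongs to the acetoxy member.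

How often such an estimate holds was counted on some computed cases of the class; for further cases it may hold less often.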